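`C[N+:1](C)(C)[N-:4][C:5](=[O:7])[CH2:8]c1ccccc1F`

Which bonds have to be made and broken among N1, N4, C5 and C8 in `C[N+:1](C)(C)[N-:4][C:5](=[O:7])[CH2:8]c1ccccc1F>>C[N:1](C)C.Fc1ccccc1[CH2:8][N:4]=[C:5]=[O:7]`?

The step drawn here, read from left to right, is a Curtius-type rearrangement of an N-acyl aminimide, the carbon group passing from the acyl carbon to nitrogen as the tertiary amine leaves.

The one new bond on the product side is C8-N4, and the two bonds gone are C8-C5 and N4-N1. C5-N4 rises to a double bond. On the left stands a single molecule, `C[N+:1](C)(C)[N-:4][C:5](=[O:7])[CH2:8]c1ccccc1F`. N1 bears three methyl groups and a positive formal charge, and its fourth bond runs to N4, which bears a negative formal charge. N4 has one further partner, the acyl carbon C5, and C5 carries a double bond to O7 and a single bond to the methylene carbon C8. C8 has two hydrogens and is attached to a benzene ring, with a fluorine on the ring carbon next to the point of attachment. On the right stand two molecules, and neither carries a formal charge. One is trimethylamine, `C[N:1](C)C`, in which N1 bears its three methyl groups. The other is the isocyanate `[O:7]=[C:5]=[N:4][CH2:8]c1ccccc1F`. N1 and N4 are neighbours on the left and belong to separate molecules on the right. The chain of the isocyanate runs from C8 through N4 and C5 to O7, with N4 and O7 the two partners of C5.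

By reaction energy is meant the difference between the separate, relaxed molecules of the two sides; the two levels differ in how the energy is computed, not in the structures: the geometries are those of B3LYP-D3(BJ)/def2-SVP; the energies are electronic, in the gas phase. At M06-2X/def2-TZVP this step's reaction energy is -14.3 kcal/mol; at ωB97M-V/def2-TZVP it is -12.9 kcal/mol; the shift is +1.4 kcal/mol. For this class (33 counted steps), the shift has its median at +1.1 kcal/mol; +0.7 kcal/mol to +1.3 kcal/mol holds eight of ten; this step, one of those counted, lies over that span. As to a further step of the class, add 1.1 kcal/mol to its reaction energy at M06-2X/def2-TZVP to estimate the one at ωB97M-V/def2-TZVP, give or take 0.4 kcal/mol, as far as that span reaches from the median; the margin is on the shift between the two levels alone, not on how accurate either level is. Applied to this step, the rule turns -14.3 kcal/mol into -13.2 kcal/mol (plus 1.1 kcal/mol), where ωB97M-V/def2-TZVP gives -12.9 kcal/mol; the difference, 0.3 kcal/mol, is inside the margin; taken over unchanged, the value at M06-2X/def2-TZVP would lie 1.4 kcal/mol from the one at ωB97M-V/def2-TZVP; a step beyond the span's end nearer the median can still lie inside the margin, which is the span's longer side.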